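`N#CC[S:1](=O)CC#N.Fc1cc(F)cc([C:9](=[O:3])[O:7][OH:4])c1`

I start with the bonds: S1-O4 and H4-O3 have to form, and O4-H4 and O4-O7 have to break, in this reaction: `N#CC[S:1](=O)CC#N.Fc1cc(F)cc([C:9](=[O:3])[O:7][OH:4])c1>>N#CC[S:1](=O)(CC#N)=[O:4].Fc1cc(F)cc([C:9]([OH:3])=[O:7])c1`. As drawn, from left to right, this step is an oxidation of a sulfoxide to a sulfone by a peracid. The barrier is computed for the neutral sulfoxide and the neutral peracid in the gas phase, so it gives no rate, and this step alone does not show how a sulfoxide compares with its sulfide.

I read the left side. S1 carries one oxygen and two methylene groups, and each methylene group bears a cyano group. In the peracid, C9 is joined to a ring with two fluorines. Neither fluorine stands on a ring carbon next to the one that holds C9. C9 holds O3 by a double bond and O7 by a single bond. O7 is joined to O4, and O4 carries H4. So O3, O7 and O4 are the three oxygens of the peracid.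

Now I read the right side. S1 holds O4 as well as the oxygen it had. O4 has lost its link to O7 and its link to H4. The former H4 is now on O3. The acid part changes too. O7-C9 rises to a double bond. C9-O3 drops to a single bond. The ring stays as drawn on both sides, and so do the cyano groups. I keep my eyes on S1, O3, O4, O7, H4 and C9.

I need a measure for the bonds. Bond orders are Wiberg bond orders in the IAO basis. I also fix my energy scale. Unless something else is named, barriers are counted from the complex of the two partners and given in electronic energy, in the gas phase, at B3LYP-D3(BJ)/def2-SVP.

Now I walk the path from the reactant end. I look at S1 and O4, then at H4 and O3. 2% into the stretch of the path in which the bonds change, the electronic energy at B3LYP-D3(BJ)/def2-SVP in the gas phase stands at 10.7 kcal/mol above the complex of the two partners; S1-O4 is 2.43 Å long (bond order 0.07), H4-O3 is 1.71 Å long (0.11), O4-H4 is 1.00 Å long (0.74), O4-O7 is 1.44 Å long (0.93).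

Where does the transition state lie? The transition state comes at 49% of the stretch of the path in which the bonds change. How high does it stand? The calculation gives a 22.1 kcal/mol barrier in electronic energy above the complex of the two partners at B3LYP-D3(BJ)/def2-SVP in the gas phase. Beside it I place a 29.9 kcal/mol barrier in electronic energy above the complex of the two partners at ωB97M-V/def2-TZVP//B3LYP-D3(BJ)/def2-SVP in the gas phase. How far have the bonds come there? At the transition state the four forming and breaking bonds stand, on average, at 30% of their change in bond order; under 40% counts as early and over 60% as late, so it is early; the per cent of the stretch measures something else, the place on the way.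

I go to O4-O7 and S1-O4 at that point. 49% into the stretch of the path in which the bonds change, the electronic energy at B3LYP-D3(BJ)/def2-SVP in the gas phase stands at 22.1 kcal/mol above the complex of the two partners; S1-O4 is 2.02 Å long (bond order 0.40), H4-O3 is 1.55 Å long (0.19), O4-H4 is 1.03 Å long (0.67), O4-O7 is 1.83 Å long (0.48). The path goes on beyond the point at 49% of that stretch: the energy there is still 78.6 kcal/mol above the minimum at the product end of the path. Next comes a reaction energy of -56.5 kcal/mol in electronic energy between the minima at the two ends of the path at B3LYP-D3(BJ)/def2-SVP in the gas phase.

Do the bonds change together or one after the other? Along the path O4-O7 changes before O4-H4, and along the path H4-O3 lags behind O4-O7. What about the two bonds at H4? Along the path H4-O3 and O4-H4 change together. At the transition state, how do O4-O7 and S1-O4 stand against each other? O4-O7 is further along than S1-O4 at the transition state. A basis as small as def2-SVP describes oxidised sulfur poorly. B3LYP-D3(BJ)/def2-SVP puts this step's reaction energy too high: on the same geometries ωB97M-V/def2-TZVP gives -71.5 kcal/mol.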